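`c1(CCc2c(c(n([CH2:4]CC(C)C)cc2)=O)C#N)ccccc1.[N:1]1(C(c2ccccc2C1=O)=O)[O:3]`

The bonds that change are C4-H4 and H4-O3, and the reaction as drawn is `c1(CCc2c(c(n([CH2:4]CC(C)C)cc2)=O)C#N)ccccc1.[N:1]1(C(c2ccccc2C1=O)=O)[O:3]>>CC(C[CH:4]n1c(c(c(cc1)CCc1ccccc1)C#N)=O)C.O=C1c2ccccc2C([N:1]1[OH:3])=O`. C4-H4 breaks and H4-O3 forms. In kind, the step is a hydrogen atom transfer to the phthalimide N-oxyl radical.

I start with the substrate. It has a six-membered ring holding one nitrogen, a ring carbonyl next to that nitrogen, a cyano group, and a two-carbon chain ending in a phenyl ring. C4 is bonded to the ring nitrogen, to a methylene group and to two hydrogens, H4 among them. The methylene group carries an isopropyl end. Neither the cyano group nor the phenyl ring is bonded to C4.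

Now the other partner. The phthalimide oxyl has a five-membered ring fused to a benzene ring, and that five-membered ring holds two carbonyl groups. N1 stands between those carbonyl groups and carries O3, the oxygen drawn as the radical. In the products, C4 carries the unpaired electron and O3 carries the former H4.

Where does H4 sit between C4 and O3 at the transition state? The optimised structure has 1.18 Å for H4-O3 and 1.36 Å for C4-H4 at the saddle. Beside these stand a C4-H4 distance of 1.09 Å in the path's first minimum and an H4-O3 distance of 0.97 Å at the product end of the path.

N1-O3 is drawn as a single bond on both sides, so the drawing alone leaves me asking how its length changes. The computation shows an N1-O3 separation of 1.25 Å at the path's start, an N1-O3 distance of 1.33 Å at the saddle and an N1-O3 distance of 1.36 Å at the product end.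

That leaves the practical questions: how high is the barrier, and where does the step finish? For the energies, gas-phase free energy (1 atm, 298 K, low modes treated after Grimme) is meant, measured from the complex of both partners. The origin of both energies and geometries is a neural network potential named OrbMol v2. The potential imitates ωB97M-V/def2-TZVPD. A small network trained on like steps at the potential's target DFT level corrected the electronic energies. This hydrogen transfer has a barrier of 24.4 kcal/mol. The step as a whole carries a 15.7 kcal/mol reaction energy from start to end of the path, where the products lie together as one complex. A single arrangement and conformer of the partners was followed, and a lower one is not ruled out. The correction enters the electronic energy only, and the thermal terms are the potential's own.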